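What changes between these two molecules in this step, atom by atom?

Start with the groups on the reacting atoms in the drawing: `C[N+:7](C)([O-:3])[CH2:2]/[CH:5]=[CH:6]/c1ccc(C#N)cc1>>C[N:7](C)[O:3][C@@H:6](c1ccc(C#N)cc1)[CH:5]=[CH2:2]`. The step drawn here, read from left to right, is a [2,3]-Meisenheimer rearrangement of an allylic amine oxide.

In the reactant, N7 carries a formal positive charge and four substituents: two methyl groups, the oxygen O3 and the methylene carbon C2. O3 has a single bond to N7 and bears the formal negative charge. C2 is joined to C5, and C5 has a double bond to C6. C6 bears one hydrogen and a benzene ring, and that ring has a cyano group para to C6. The three carbons C2, C5 and C6 form the chain on which the bonds change.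

Now take the bonds by their labels. C2-N7 breaks, which cuts the nitrogen from the methylene end of the chain. C6-O3 forms, joining the oxygen to the other end of the chain, the carbon with the benzene ring. C5-C2 rises to a double bond, and C6-C5 drops to a single bond.

In the product, N7 and O3 both carry no formal charge, and O3 bridges N7 and C6. C6 has four different substituents: hydrogen, O3, C5 and the benzene ring, and the product is drawn with one defined configuration at this carbon. C2 is now the terminal methylene of a vinyl group on C6.

Barriers are heights above the reactant at its lowest located minimum; the barriers told here are electronic energies, all at B3LYP-D3(BJ)/def2-SVP; the structures are the gas-phase ones throughout, and a solvent model is laid on them in single-point calculations. For this step the calculation gives a barrier of 9.7 kcal/mol in the gas phase and of 15.3 kcal/mol in a conductor-like polarizable continuum model of acetonitrile: the change of medium shifts the barrier by +5.6 kcal/mol. Among the steps counted for the class, 45 in all, a median shift of +4.3 kcal/mol is found, and a span of +2.0 kcal/mol to +5.6 kcal/mol for eight of ten; this step, itself counted, lies at the upper edge of that span. For a further step that belongs to this class, to get the barrier in the conductor-like model of acetonitrile, add 4.3 kcal/mol to the one in the gas phase; the margin on that is 2.3 kcal/mol (so far does the span reach from its median); the margin tells how well the one medium's barrier can stand in for the other's, nothing on the continuum model's accuracy; the margin of this class is larger than half of its median shift (2.3 kcal/mol against 4.3 kcal/mol): in eight of ten counted steps the barrier shifts the same way, by +2.0 kcal/mol at one end and +5.6 kcal/mol at the other. For the step at hand, 9.7 kcal/mol plus 4.3 kcal/mol gives 14.0 kcal/mol, and the calculation in the conductor-like model of acetonitrile has 15.3 kcal/mol, and that leaves 1.3 kcal/mol, inside the margin; with nothing added the gap would be 5.6 kcal/mol. This step's gas-phase barrier is better taken from ωB97M-V/def2-TZVP, which on the same geometries gives 21.9 kcal/mol.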